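`C[C:5]#[N+:1][O-:6].O=C1C=CC(=O)[CH:8]=[C:7]1Cl`

Five atoms make up the ring in which the bonds change, C5, N1, O6, C8 and C7, and they carry these labels in the reaction as drawn: `C[C:5]#[N+:1][O-:6].O=C1C=CC(=O)[CH:8]=[C:7]1Cl>>C[C:5]1=[N:1][O:6][C@H:8]2C(=O)C=CC(=O)[C@@:7]12Cl`. As drawn, from left to right, this step is a 1,3-dipolar cycloaddition of a nitrile oxide to an alkene.

On the left stand two molecules. One is acetonitrile oxide, `C[C:5]#[N+:1][O-:6]`, with a methyl group on C5, a triple bond between C5 and N1, a formal plus charge on N1 and a formal minus charge on O6. The other is a chlorobenzoquinone, `O=C1C=CC(=O)[C:7](Cl)=[CH:8]1`, a six-membered ring with two ketone groups. Of its two carbon-carbon double bonds, the one that reacts is C7-C8, the one that carries the chlorine. C7 bears that chlorine, C8 bears a hydrogen, and each of the two stands next to a ketone carbon.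

On the right stands one molecule, `C[C:5]1=[N:1][O:6][C@H:8]2C(=O)C=CC(=O)[C@@:7]12Cl`, in which a new five-membered ring shares the C7-C8 edge with the six-membered ring. Two bonds form: C5-C7 joins the nitrile oxide carbon to the chlorine-bearing carbon, and O6-C8 joins the oxygen to the hydrogen-bearing carbon. No bond breaks outright. C7-C8 drops to a single bond. C5-N1 is a triple bond on the left and a double bond on the right, and the formal charges on N1 and O6 are gone. C7 now holds its chlorine as a carbon with four single bonds, and the drawing fixes the configuration at both C7 and C8.

Geometries, harmonic frequencies and energies are all computed at B3LYP-D3(BJ)/def2-SVP in the gas phase; in this class two molecules become one; for both reaction energies the reactant side's energy is taken off the product side's: a difference between the separate, relaxed molecules of the two sides. For this step the calculation gives a reaction energy of -31.8 kcal/mol in electronic energy and of -28.5 kcal/mol with zero-point energy: its correction is +3.3 kcal/mol. Zero-point energy is what vibrations hold even at absolute zero; one molecule made from two has more vibrations than the two had together. Whatever the class, over 22,029 computed steps in which two molecules become one, the largest with 28 non-hydrogen atoms, around a median of +4.5 kcal/mol, four in five of the corrections lie from +3.4 kcal/mol to +5.6 kcal/mol; a step of an unknown class can go by this: add 4.5 kcal/mol to its electronic reaction energy, give or take 1.1 kcal/mol. That margin comes from the classes counted, most of them cycloadditions, and holds less often outside them. Counting this class alone, 1,539 steps give a median correction of +3.8 kcal/mol, four in five between +3.0 kcal/mol and +4.6 kcal/mol; this step's own correction lies inside that range. Knowing the class sharpens the estimate: add 3.8 kcal/mol to the electronic reaction energy of a further step to reach the one with zero-point energy, margin 0.8 kcal/mol, as far as that range reaches from the median; neither margin says how accurate a reaction energy is at this level: each measures the spread of the correction. On this step, by the count of molecules alone, -31.8 kcal/mol plus 4.5 kcal/mol gives -27.3 kcal/mol, 1.2 kcal/mol from the computed -28.5 kcal/mol: outside the count's margin of 1.1 kcal/mol. By the class's median, -31.8 kcal/mol plus 3.8 kcal/mol, the estimate for this step is -28.0 kcal/mol: a gap of 0.5 kcal/mol to the computed -28.5 kcal/mol, inside the class's margin of 0.8 kcal/mol; on this step the class's rule is the closer of the two.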